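For the step `CC(C)(C)O/[C:8](=[CH:4]/[CH-:7][N+:3]#[C:5]C)[CH3:2]>>CC(C)(C)O[C:8](/[CH:4]=[CH:7]\[N:3]=[CH:5]\C)=[CH2:2]`, where on the path does the transition state lie, and how high is the barrier?

The step drawn here, read from left to right, is a [1,6] shift of hydrogen from a methyl group, cis to the dipole on the far carbon of the vinyl group, to the nitrile carbon of a C-vinyl nitrile ylide, giving a 2-azatriene.

The answer starts with the drawing. C8 carries a tert-butoxy group, the methyl carbon C2 and a double bond to C4. C4 is joined to C7, which bears the formal negative charge. C7 is joined to N3, which bears the formal positive charge and a triple bond to C5, and C5 carries a methyl group of its own. H2 is one of the three hydrogens on C2. One bond forms, H2-C5, and one breaks, H2-C2. The drawing asks for changes along the chain as well: C2-C8 rises to a double bond, C8-C4 drops to a single bond, C4-C7 rises to a double bond, and N3-C5 drops to a double bond.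

Three questions are open. How far from C2 and from C5 does H2 stand at the saddle point? Has one of the two bonds to H2 come further than the other? Does H2 change its charge on the way?

For scale, the calculation has an H2-C2 distance of 1.11 Å at the reactant end of the path and an H2-C5 distance of 1.10 Å at the product end of the path. The optimised saddle point has a single imaginary frequency of 991i cm-1 and H2-C5 at 1.46 Å and H2-C2 at 1.29 Å at the transition state. By bond order is meant the Wiberg bond order in the IAO basis, by charge the IAO charge, at B3LYP-D3(BJ)/def2-SVP. H2-C5 has made 40% of its change in bond order at the transition state, and H2-C2 has made 42% of its change in bond order. At the transition state, H2-C2 and H2-C5 are about equally far along. As for the charge, H2 carries 0.13 e on H2 at the reactant end of the path and 0.13 e on H2 at the transition state.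

The chain comes next. At the saddle point it has a bond order of 1.22 for C2-C8, a bond order of 1.46 for C8-C4 and a bond order of 1.32 for C4-C7. Do these bonds change on a separate stretch of the path? Along the path the bonds change in one stage.

Where does the saddle point lie between the two ends? The transition state is central.

That leaves the energies. Unless something else is named, an energy here is a free energy (low modes after Grimme, 1 atm) at ωB97M-V/def2-TZVP on geometries from B3LYP-D3(BJ)/def2-SVP in the gas phase and a barrier is counted from the minimum at the reactant end of the path. The climb to the transition state comes out as a barrier of 11.4 kcal/mol at ωB97M-V/def2-TZVP//B3LYP-D3(BJ)/def2-SVP in the gas phase, in free energy (low modes after Grimme, 1 atm), above the minimum at the reactant end of the path. The step ends in `C=C(/C=C\N=C\C)OC(C)(C)C`, with a -23.5 kcal/mol reaction energy at ωB97M-V/def2-TZVP//B3LYP-D3(BJ)/def2-SVP in the gas phase, in free energy (low modes after Grimme, 1 atm), between the minima at the two ends of the path.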